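Here is today's problem: take the step `[H]/N=[N:5]/[C:8](C)=[N:4]\[C:2](C)=N\[H]>>C[C:8]#[N:4].[H]/N=[C:2](C)\[N:5]=N\[H]`. How high is the barrier above the reactant, and how long are C2-N5, C2-N4 and C8-N5 at the transition state? Give your answer in the following convention. The RGD1 data set gives the saddle point and the energies: electronic energies at B3LYP-D3/TZVP in the gas phase, each side as the set optimised it, each molecule on its own. Ours, on the set's geometries, are the bond orders (Wiberg, IAO basis) and the IAO charges, at B3LYP-D3(BJ)/def2-SVP. The set assigned the saddle point to this reaction with a trained classifier, and it reports no path followed from it at a DFT level.

Read the structures with me. In the reactant, C8 carries a methyl group, the diazene nitrogen N5 and the imine nitrogen N4. N4 in turn holds C2, which carries its own methyl group and an imine nitrogen with a hydrogen on it. On the product side you find two molecules. One is a nitrile built from C8 and N4. In the other, N5 sits on C2.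

Which bonds change, then? C2-N5 forms. C2-N4 breaks, and C8-N5 breaks. C8-N4, drawn double in the reactant, is drawn triple in the nitrile. Count the reacting atoms: C2, N4, C8 and N5, and they form a ring of four atoms at the transition state.

What does that ring look like? The optimised saddle point has lengths of 1.87 Å for C2-N5 and 2.08 Å for C2-N4 and 1.55 Å for C8-N5 at the transition state. How do the two breaking bonds compare in bond order? Here the bond order of C8-N5 at the transition state, 0.80, is larger than that of C2-N4, 0.33. And the bond inside the nascent nitrile? The analysis assigns a bond order of 2.08 for C8-N4 at the transition state.

How far has each bond come? For the new bond, C2-N5 stands at 44% of its change in bond order. For the two that break, C2-N4 stands at 70% of its change in bond order, and C8-N5 stands at 23% of its change in bond order. What kind of transition state is it? On the average share, the three forming and breaking bonds have made 46% of their change in bond order on average, and this is a central transition state.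

Now the energies. How high is the climb? The calculation finds a barrier above the reactant that comes to 51.6 kcal/mol. What does the step cost overall? You get a 4.7 kcal/mol reaction energy. And the way back? It shows a reverse barrier of 46.9 kcal/mol above the separate products.

Answer: a barrier of 51.6 kcal/mol above the reactant at B3LYP-D3/TZVP; C2-N5 at 1.87 Å and C2-N4 at 2.08 Å and C8-N5 at 1.55 Å at the transition state.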